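Problem. For the step `[H]/N=C(/C)C1C[CH:4]1[C:5](=O)[NH2:6]>>[H]/N=C(/C)C1C[CH2:4]1.O=[C:5]=[NH:6]`, how high is the barrier, and what is the reaction energy? The convention for the answer: barriers are counted from the reactant as the data set optimised it on its own; unless something else is named they are given in electronic energy, in the gas phase, at B3LYP-D3/TZVP. The saddle point and the energies, at B3LYP-D3/TZVP, come from the RGD1 data set, which assigned the saddle point to this reaction with a trained classifier and reports no path followed from it at a DFT level; ours, on the data set's geometries, are the bond orders and charges, at B3LYP-D3(BJ)/def2-SVP.

Solution. Begin with the drawn structures. The reactant `[H]/N=C(/C)C1C[CH:4]1[C:5]([NH2:6])=O` is a cyclopropane that bears an imine side chain on one ring carbon and a primary amide group on a neighbouring ring carbon, C4. The carbonyl carbon of the amide is C5, its nitrogen is N6, and H6 is one of the two hydrogens on N6. On the product side there are two molecules: `[H]/N=C(/C)C1C[CH2:4]1`, in which C4 holds the former H6 where the amide stood, and `[NH:6]=[C:5]=O`, which keeps C5, N6, the oxygen and the other hydrogen of N6.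

Which bonds change? Setting the two sides next to each other, C4-C5 breaks, N6-H6 breaks and C4-H6 forms. The link between C5 and N6 is drawn single in the amide and double in the small product.

What shape does the saddle point have? The atoms C4, C5, N6 and H6 are joined in a row in the reactant, and the new bond joins the two outer ones, so the reacting atoms form a ring of four atoms. What are the distances in that ring? The calculation gives lengths of 1.26 Å for C4-H6 and 1.46 Å for N6-H6 and 1.75 Å for C4-C5 at the transition state.

How far has each bond changed at the saddle point? For the quantities used here, the bond orders are of Wiberg's kind, in the IAO basis and the charges are IAO charges, at B3LYP-D3(BJ)/def2-SVP on the data set's geometries. On the hydrogen's two bonds: N6-H6 has made 68% of its change in bond order at the transition state, and C4-H6 has made 47% of its change in bond order. On the bond between the ring and the carbonyl carbon: C4-C5 has made 37% of its change in bond order. For the two breaking bonds the calculation finds that at the transition state, N6-H6 is further along than C4-C5. The bond inside the departing fragment shows a C5-N6 bond order of 1.51 at the transition state.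

Where does the saddle point lie between the two sides? On average, the three forming and breaking bonds have made 51% of their change in bond order on average, and this is a central transition state. How evenly do the bonds share the change? The calculation gives a synchronicity of 0.83 at the transition state.

How is charge spread over the four-membered ring? The carbon that takes up the hydrogen carries a charge of -0.31 e on C4 at the transition state, and the hydrogen itself has a charge of 0.31 e on H6.

How high is the climb to this four-membered ring? The calculation gives an 82.4 kcal/mol barrier in electronic energy at B3LYP-D3/TZVP in the gas phase (above the reactant as the data set optimised it on its own). How do the two sides compare in energy? The calculation gives a reaction energy in electronic energy at B3LYP-D3/TZVP in the gas phase (between the molecules of the two sides, each as the data set optimised it on its own) that comes to 18.5 kcal/mol. And the way back, in which the two product molecules combine? There the calculation gives a reverse barrier in electronic energy at B3LYP-D3/TZVP in the gas phase (above the separate products, each as the data set optimised it on its own) that comes to 63.9 kcal/mol.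

Answer: a barrier of 82.4 kcal/mol in electronic energy at B3LYP-D3/TZVP in the gas phase (above the reactant as the data set optimised it on its own); a reaction energy of 18.5 kcal/mol in electronic energy at B3LYP-D3/TZVP in the gas phase (between the molecules of the two sides, each as the data set optimised it on its own).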